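In `O=[C:6]=[CH2:3].CS[C:2]#[C:9]C>>CS[C:2]1=[C:9](C)[C:6](=O)[CH2:3]1`, two bonds have to be made, C3-C2 and C6-C9, and no bond breaks outright: C3-C6 and C9-C2 remain as bonds of reduced order. The step drawn here, read from left to right, is a [2+2] cycloaddition of a ketene with an alkyne to a cyclobutenone.

What are the two molecules? One is the ketene `[CH2:3]=[C:6]=O`. Its C6 is the central carbon of a cumulated chain, joined by a double bond to oxygen on one side and by a double bond to C3 on the other. C3 is the methylene end, with two hydrogens and no other substituent.

The other is the alkyne `C[C:9]#[C:2]SC`, with C9-C2 as an internal triple bond. C2 bears a methylthio group, attached through sulfur, and C9 bears a methyl group. Neither alkyne carbon carries hydrogen.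

Which end meets which? As drawn, the methylene end of the ketene meets the alkyne carbon with the sulfur on it: C3-C2 forms. The central ketene carbon meets the alkyne carbon with the methyl group on it: C6-C9 forms.

What becomes of the multiple bonds between these atoms? C3-C6 drops to a single bond. C9-C2 drops from a triple bond to a double bond.

What is new in the product? The product `CS[C:2]1=[C:9](C)[C:6](=O)[CH2:3]1` has a new four-membered ring of C2, C9, C6 and C3, all of them carbon. Its ketone carbon is C6, its methylene is C3, and its ring double bond carries the methylthio group at C2 and the methyl group at C9.

Counted from the separated molecules: electronic energies, gas phase, geometries from B3LYP-D3(BJ)/def2-SVP throughout.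

At M06-2X/def2-TZVP this step's barrier is 25.5 kcal/mol, at ωB97M-V/def2-TZVP 23.3 kcal/mol: a move by -2.2 kcal/mol. That move has a median of -0.9 kcal/mol in its class (65 steps computed alike) and runs from -1.5 kcal/mol to 0.0 kcal/mol in eight of ten: this step lies under the lower end of that span. In eight of ten or more of these steps the class's median, added to the barrier at M06-2X/def2-TZVP, gave the barrier at ωB97M-V/def2-TZVP to within 0.9 kcal/mol: on a next step of the class computed alike allow for that much. On this step itself 25.5 kcal/mol with the median added gives 24.6 kcal/mol, 1.3 kcal/mol from the 23.3 kcal/mol at ωB97M-V/def2-TZVP: outside that allowance; without the median added the miss is 2.2 kcal/mol; this step is itself among the 65 steps counted.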